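Look first at what sits on the reacting atoms. In `Cl[C:8]1=[CH:2]CC[CH:1]=[CH:5]1` a six-membered ring carries a diene made of C2, C8, C5 and C1, and the chlorine stands on C8, an inner carbon of that diene. In `NC(=O)[CH:4]=[CH2:6]` the amide group stands on C4, while C6 is a bare methylene end. What has to happen? C2-C6 forms and C1-C4 forms, and the product `NC(=O)[C@@H:4]1[C@@H:1]2CC[C@@H:2]([C:8](Cl)=[CH:5]2)[CH2:6]1` is a bridged bicycle. At the saddle point the reacting atoms make a ring of six atoms, in the exo arrangement, with the amide carbonyl group s-cis to the reacting C4-C6 double bond.

How high would you put the climb from the drawings alone? The forecaster reasoned that the ring locks the diene in its reactive form, so that no conformational price should be paid. It thought that chlorine on an inner carbon would act mainly by pulling electron density out of the diene, which should slow the attack slightly. The forecaster judged the amide to be the group that activates the alkene. For the reaction energy, the forecaster argued that trading two pi bonds for two sigma bonds should release much energy, and that the bridged skeleton would take some of it back.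

Now you need a convention: the level is ωB97M-V/def2-TZVP//B3LYP-D3(BJ)/def2-SVP in the gas phase and the energies are given in electronic energy, unless something else is named; a barrier is counted from the separated molecules. For this saddle point the calculation finds a barrier in electronic energy above the separated molecules at ωB97M-V/def2-TZVP//B3LYP-D3(BJ)/def2-SVP in the gas phase that comes to 16.6 kcal/mol. On the barrier, the blind forecast of 20.5 kcal/mol for the barrier in electronic energy above the separated molecules at ωB97M-V/def2-TZVP//B3LYP-D3(BJ)/def2-SVP in the gas phase came out 3.9 kcal/mol too high. The two sides of the equation are separated by a reaction energy of -40.2 kcal/mol in electronic energy between the separate, relaxed molecules of the two sides at ωB97M-V/def2-TZVP//B3LYP-D3(BJ)/def2-SVP in the gas phase. The blind forecast of -33.0 kcal/mol for the reaction energy in electronic energy between the separate, relaxed molecules of the two sides at ωB97M-V/def2-TZVP//B3LYP-D3(BJ)/def2-SVP in the gas phase came out 7.2 kcal/mol too high.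

Is that the only barrier you can quote? Walk through the kinds of energy. With the vibrations at rest included, you get a barrier in electronic energy with zero-point energy above the separated molecules at ωB97M-V/def2-TZVP//B3LYP-D3(BJ)/def2-SVP in the gas phase that comes to 18.7 kcal/mol. The enthalpy of activation is the difference in heat content, thermal terms included, between the saddle point and the starting point. Here it appears as a barrier in enthalpy above the separated molecules at ωB97M-V/def2-TZVP//B3LYP-D3(BJ)/def2-SVP in the gas phase that comes to 17.9 kcal/mol. The next kind is the free energy, and you read a barrier in free energy (harmonic, 1 atm) above the separated molecules at ωB97M-V/def2-TZVP//B3LYP-D3(BJ)/def2-SVP in the gas phase that comes to 32.2 kcal/mol. Treat the low modes differently and the same saddle point has a barrier in free energy (low modes after Grimme, 1 atm) above the separated molecules at ωB97M-V/def2-TZVP//B3LYP-D3(BJ)/def2-SVP in the gas phase that comes to 32.7 kcal/mol. Change the standard state as well and there is a barrier in free energy (low modes after Grimme, 1 M) above the separated molecules at ωB97M-V/def2-TZVP//B3LYP-D3(BJ)/def2-SVP in the gas phase that comes to 30.8 kcal/mol.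

From where else can you count? The two partners form a complex, and from it the step shows a barrier in electronic energy above the complex of the two partners at ωB97M-V/def2-TZVP//B3LYP-D3(BJ)/def2-SVP in the gas phase that comes to 21.8 kcal/mol. In free energy the same starting point yields a barrier in free energy (low modes after Grimme, 1 atm) above the complex of the two partners at ωB97M-V/def2-TZVP//B3LYP-D3(BJ)/def2-SVP in the gas phase that comes to 25.1 kcal/mol.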